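The groups first. In `C[C:1]1=[CH:6]CC[CH:2]=[CH:5]1` a methyl group sits on C1, between C6 and C5, while the ends C6 and C2 each carry one hydrogen and a ring methylene. In `NC(=O)[CH:3]=[CH2:9]` the carbamoyl group sits on C3, and C9 is a bare methylene end. Drawn as one step: `C[C:1]1=[CH:6]CC[CH:2]=[CH:5]1.NC(=O)[CH:3]=[CH2:9]>>C[C:1]1=[CH:5][C@H:2]2CC[C@@H:6]1[CH2:9][C@@H:3]2C(N)=O`.

C6-C9 forms and C2-C3 forms. C1-C5 rises to a double bond. C6-C1, C5-C2 and C9-C3 each drop to a single bond. The reacting atoms form a ring of six atoms at the transition state, which here is the exo one, with the amide carbonyl group s-cis to the reacting C9-C3 double bond. The step drawn here, read from left to right, is a Diels-Alder reaction.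

From the structures one would expect the methyl group on C1 to help a little. One would also expect the amide group to pull electron density from its alkene. The forecaster reasoned that C2 and C6 must move out of plane and pyramidalize. The forecaster thought that this motion would weigh on the barrier.

Now the height of the climb. What follows is electronic energy at ωB97M-V/def2-TZVP on geometries from B3LYP-D3(BJ)/def2-SVP in the gas phase, with each barrier counted from the separated molecules, wherever nothing else is named. The calculation finds an 18.1 kcal/mol barrier in electronic energy above the separated molecules at ωB97M-V/def2-TZVP//B3LYP-D3(BJ)/def2-SVP in the gas phase. The blind forecast of 21.0 kcal/mol for the barrier in electronic energy above the separated molecules at ωB97M-V/def2-TZVP//B3LYP-D3(BJ)/def2-SVP in the gas phase came out 2.9 kcal/mol too high.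

On to the other kinds of energy, one at a time. With the zero-point term the step shows a 20.0 kcal/mol barrier in electronic energy with zero-point energy above the separated molecules at ωB97M-V/def2-TZVP//B3LYP-D3(BJ)/def2-SVP in the gas phase. Enthalpy brings a 19.3 kcal/mol barrier in enthalpy above the separated molecules at ωB97M-V/def2-TZVP//B3LYP-D3(BJ)/def2-SVP in the gas phase. Free energy comes next, with a 32.9 kcal/mol barrier in free energy (harmonic, 1 atm) above the separated molecules at ωB97M-V/def2-TZVP//B3LYP-D3(BJ)/def2-SVP in the gas phase. Grimme's handling of the low modes gives a 33.6 kcal/mol barrier in free energy (low modes after Grimme, 1 atm) above the separated molecules at ωB97M-V/def2-TZVP//B3LYP-D3(BJ)/def2-SVP in the gas phase. A standard state for dissolved molecules is the fixed reference concentration at which each species enters its free energy. On that reference the harmonic treatment gives a 31.0 kcal/mol barrier in free energy (harmonic, 1 M) above the separated molecules at ωB97M-V/def2-TZVP//B3LYP-D3(BJ)/def2-SVP in the gas phase. The low-mode treatment on the same reference gives a 31.7 kcal/mol barrier in free energy (low modes after Grimme, 1 M) above the separated molecules at ωB97M-V/def2-TZVP//B3LYP-D3(BJ)/def2-SVP in the gas phase.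

So far every barrier began at the separated molecules. The other zero is the complex of the two partners. There the calculation places a 22.5 kcal/mol barrier in electronic energy above the complex of the two partners at ωB97M-V/def2-TZVP//B3LYP-D3(BJ)/def2-SVP in the gas phase. Its free-energy counterpart is a 26.7 kcal/mol barrier in free energy (harmonic, 1 atm) above the complex of the two partners at ωB97M-V/def2-TZVP//B3LYP-D3(BJ)/def2-SVP in the gas phase. The distance between the two zeros can also be read at the level of the geometries. Counted from the complex of the two partners the barrier in electronic energy at B3LYP-D3(BJ)/def2-SVP in the gas phase is 6.7 kcal/mol higher than counted from the separated molecules. The depth of the complex is no sharp number here: in a double-zeta basis close partners borrow each other's basis functions, and that lowers both the complex and the transition state by a few kcal/mol against the separated molecules.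

Last, where the step leads. The forecaster reasoned that trading pi bonds for new single bonds would pay well. It thought that the rigid bicyclic product would give back part of that gain.

The step shows a reaction energy of -35.5 kcal/mol in electronic energy between the minima at the two ends of the path at ωB97M-V/def2-TZVP//B3LYP-D3(BJ)/def2-SVP in the gas phase. The geometry level gives a reaction energy of -32.1 kcal/mol in electronic energy between the minima at the two ends of the path at B3LYP-D3(BJ)/def2-SVP in the gas phase. The two sides have a reaction energy of -39.9 kcal/mol in electronic energy between the separate, relaxed molecules of the two sides at ωB97M-V/def2-TZVP//B3LYP-D3(BJ)/def2-SVP in the gas phase. The blind forecast of -31.0 kcal/mol for the reaction energy in electronic energy between the separate, relaxed molecules of the two sides at ωB97M-V/def2-TZVP//B3LYP-D3(BJ)/def2-SVP in the gas phase came out 8.9 kcal/mol too high.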